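Student: Which bonds have to be made and which broken in this step? `CCC[CH2:6][OH:8].CCC[N:3]=[CH2:5]>>CCC[CH:6]=[O:8].CCC[NH:3][CH3:5]`

Tutor: Two bonds form, H6-C5 and H8-N3, and two break, H6-C6 and O8-H8. As drawn, from left to right, this step is an uncatalysed transfer of two hydrogens from an alcohol to an imine. On the left stands a butanol, an unbranched chain of four carbons that ends in C6. O8 sits on C6, and C6 carries H6 and one further hydrogen, while O8 carries H8. Its partner has a propyl chain on N3, and N3 is double-bonded to C5, a methylene end with two hydrogens. H6 passes from C6 to C5, and H8 passes from O8 to N3. The two hydrogens leave neighbouring atoms of the alcohol and arrive on neighbouring atoms of the imine. C6-O8 rises to a double bond, and the first product is butanal, with C6 as its aldehyde carbon bearing one hydrogen. C5-N3 drops to a single bond, and the second product is a secondary amine: N3 bears the propyl chain, the former H8 and C5, now a methyl group with three hydrogens. All four species are neutral as drawn.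

The level is B3LYP-D3(BJ)/def2-SVP throughout, and the kind of energy is electronic; barriers are heights above the separated molecules; every structure stays as optimised in the gas phase; a solvent model changes the energy alone. From the gas phase to a conductor-like polarizable continuum model of acetonitrile this step's barrier goes from 18.3 kcal/mol to 19.3 kcal/mol, a shift of +1.0 kcal/mol with the change of medium. With 167 steps of this class counted, the same change of medium shifts the barrier by +1.3 kcal/mol in the median, and by +0.6 kcal/mol to +1.9 kcal/mol in eight of ten; this step, itself counted, lies within that span. For a further step that belongs to this class, the barrier in the conductor-like model of acetonitrile is estimated as the one in the gas phase plus 1.3 kcal/mol; the margin that goes with the estimate is 0.7 kcal/mol, the span's greatest distance from the median; such a margin leaves the continuum model's own error aside; the margin of this class is larger than half of its median shift (0.7 kcal/mol against 1.3 kcal/mol): in eight of ten counted steps the barrier shifts the same way, by +0.6 kcal/mol at one end and +1.9 kcal/mol at the other. Worked through for this step, 18.3 kcal/mol plus 1.3 kcal/mol equals 19.6 kcal/mol; the barrier computed in the conductor-like model of acetonitrile is 19.3 kcal/mol, and that leaves 0.3 kcal/mol, inside the margin; with nothing added the gap would be 1.0 kcal/mol. This step's gas-phase barrier is better taken from ωB97M-V/def2-TZVP, which on the same geometries gives 29.3 kcal/mol.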